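Take the step as drawn, `CC(=O)[C:6](C)=[N+:2]=[N-:4].c1cc([C:1]#[CH:5])co1>>CC(=O)[C@:6]1(C)[N:2]=[N:4][CH:5]=[C:1]1c1ccoc1`, and start with the bonds that have to be made and broken. Two bonds form, C6-C1 and N4-C5, and you will find none among the drawn changes that breaks outright. C6-N2 drops to a single bond. C1-C5, a triple bond in the alkyne, is a double bond in the new ring.

Now read the two partners, and see where each label sits. The diazo compound is `CC(=O)[C:6](C)=[N+:2]=[N-:4]`. C6 is the diazo carbon: it carries a methyl group and the carbonyl group, and it is doubly bonded to N2. N2 bears the formal positive charge and N4 the formal negative charge, and N4 is the terminal atom of the chain. The alkyne is `c1cc([C:1]#[CH:5])co1`. C1 carries the furan ring, and C5 is the terminal carbon with its hydrogen. So C6 joins C1 and N4 joins C5, and you can trace the new ring with your finger: C6, N2, N4, C5, C1, and back to C6. The product is `CC(=O)[C@:6]1(C)[N:2]=[N:4][CH:5]=[C:1]1c1ccoc1`, which holds a five-membered ring. The methyl and carbonyl groups stay on C6, and the furan ring stays on C1.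

The step drawn here, read from left to right, is a 1,3-dipolar cycloaddition of a diazo compound to an alkyne.

Now to the calculation. The level is B3LYP-D3(BJ)/def2-SVP in the gas phase, the energies are given in electronic energy and a barrier is counted from the complex of the two partners, unless something else is named. By bond order is meant the Wiberg bond order in the IAO basis, by charge the IAO charge.

Put your eye on C6 and C1, and on N4 and C5: 2% into the stretch of the path in which the bonds change, the electronic energy at B3LYP-D3(BJ)/def2-SVP in the gas phase stands at 12.4 kcal/mol above the complex of the two partners; C6-C1 is 2.70 Å long (bond order 0.05), N4-C5 is 2.47 Å long (0.07).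

Where does the transition state lie? The transition state comes at 34% of the stretch of the path in which the bonds change.

And how high is that saddle point? The climb comes to a 21.7 kcal/mol barrier above the complex of the two partners, in electronic energy at B3LYP-D3(BJ)/def2-SVP in the gas phase. Beside it stands a 24.4 kcal/mol barrier above the complex of the two partners, in electronic energy at ωB97M-V/def2-TZVP//B3LYP-D3(BJ)/def2-SVP in the gas phase.

The reacting atoms form a ring of five atoms at the transition state, and its shape is s-trans: the oxygen of the carbonyl group on C6 lies on the side of its bond to C6 away from the double bond C6-N2.

How far have the forming bonds come at that saddle point? The two forming bonds have made 28% of their change in bond order at the transition state, on average: by that measure (under 40% early, over 60% late) it is early; where it lies on the way, in per cent of the stretch, is another measure.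

The path runs in one stage.

Where do C6-C1 and N4-C5 stand towards the close of the stretch? 99% into the stretch of the path in which the bonds change, the electronic energy at B3LYP-D3(BJ)/def2-SVP in the gas phase stands at 28.6 kcal/mol below the complex of the two partners; C6-C1 is 1.60 Å long (bond order 0.92), N4-C5 is 1.46 Å long (1.09).

The path goes on beyond the point at 99% of that stretch: the energy there is still 12.8 kcal/mol above the minimum at the product end of the path.

The calculation gives a -41.4 kcal/mol reaction energy between the minima at the two ends of the path, in electronic energy at B3LYP-D3(BJ)/def2-SVP in the gas phase.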